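Notes to self on the allyl cyanate shift. On seeing `[CH2:5]=[CH:6][C@@H:2]([O:1][C:4]#[N:3])c1cccc(OC)c1` next to `COc1cccc(/[CH:2]=[CH:6]\[CH2:5][N:3]=[C:4]=[O:1])c1`, the forecaster thought of a shift through a ring of the reacting atoms. The drawn structures say this much: O1-C2 breaks, N3-C5 forms, and the cyanate group on oxygen ends up as an isocyanate group on nitrogen. C2 carries the methoxy-substituted aryl ring, and C5 is the methylene end of the vinyl group.

The reasoning toward the barrier went like this. The forecaster judged the cyanate-to-isocyanate shift to be easy by nature. It reasoned that the breaking bond is benzylic, and it thought that the aryl ring would take up positive charge as that bond lengthens. Conjugation of the new double bond with the aryl ring was expected to help as well. Against this, the forecaster argued that the geometry of the product alkene should cost something at the saddle point. The forecaster concluded that the barrier would come out neither very small nor large.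

On the lengths, the forecaster reasoned that benzylic help should let bond breaking run somewhat ahead of bond making. The breaking bond was therefore expected to be the more stretched of the two partial bonds, and the forming bond was expected to be a little shorter than it. As for the look of the saddle point, the forecaster pictured a balanced geometry and guessed a central transition state.

Now the calculation, geometry before energy. The reacting atoms form a ring of six atoms at the transition state. The new bond comes up for inspection at this point: the optimised saddle point has an N3-C5 distance of 2.60 Å at the transition state, against an N3-C5 distance of 1.45 Å at the product end of the path. The blind forecast of 2.08 Å for N3-C5 at the transition state was 0.52 Å too short. The bond to oxygen starts from an O1-C2 distance of 1.50 Å at the reactant end of the path and the saddle point shows an O1-C2 distance of 2.05 Å at the transition state. For this bond, the forecast of 2.18 Å for O1-C2 was 0.13 Å too long, which counts as a hit.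

How far have the two bonds come? A convention to keep in mind: the charges are IAO charges and the bond orders are of Wiberg's kind, in the IAO basis, at B3LYP-D3(BJ)/def2-SVP. In these terms O1-C2 stands at 60% of its change in bond order at the transition state, while N3-C5 stands at 13% of its change in bond order. On the pair, the two forming and breaking bonds have made 36% of their change in bond order on average. Where the saddle point lies: the blind forecast that the transition state would be central does not hold: the saddle point is early.

Energy comes next, and for that energies are given in free energy (low modes after Grimme, 1 atm) at B3LYP-D3(BJ)/def2-TZVP//B3LYP-D3(BJ)/def2-SVP in the gas phase, unless something else is named, and a barrier is counted from the reactant at its lowest located minimum. The climb comes out as a 10.0 kcal/mol barrier in free energy (low modes after Grimme, 1 atm) above the reactant at its lowest located minimum at B3LYP-D3(BJ)/def2-TZVP//B3LYP-D3(BJ)/def2-SVP in the gas phase. The blind forecast of 23.0 kcal/mol for the barrier in free energy (low modes after Grimme, 1 atm) above the reactant at its lowest located minimum at B3LYP-D3(BJ)/def2-TZVP//B3LYP-D3(BJ)/def2-SVP in the gas phase was 13.0 kcal/mol too high. On the same geometries the more reliable ωB97M-V/def2-TZVP puts this step's barrier 8.0 kcal/mol higher than B3LYP-D3(BJ)/def2-TZVP does.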